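Question: for the addition of `CC[C:4](C)=[N+:1]=[N-:9]` to `[CH:7]#[C:2]CO`, giving `CC[C@@]1(C)C=C(CO)N=N1`, follow the reaction along its computed path and state where the transition state lies and how the bonds change.

The bonds change within a ring of five reacting atoms: C4, N1 and N9 from the diazo compound, C2 and C7 from the alkyne. With labels the reaction is `CC[C:4](C)=[N+:1]=[N-:9].OC[C:2]#[CH:7]>>CC[C@:4]1(C)[N:1]=[N:9][C:2](CO)=[CH:7]1`. In the diazo partner C4 carries an ethyl and a methyl group and is doubly bonded to N1, which bears the formal positive charge; the terminal N9 bears the formal negative charge. In the alkyne C2 carries the hydroxymethyl group and C7 is the terminal carbon with its hydrogen. Two bonds form. C4-C7 forms between the substituted diazo carbon and the terminal alkyne carbon. N9-C2 forms between the terminal nitrogen and the substituted alkyne carbon. Inside the partners, C4-N1 drops to a single bond, and the triple bond C7-C2 is drawn as a double bond in the product. The product is a five-membered heterocycle in which C4 has become a stereocentre with four different neighbours.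

The drawn structures leave three things open. Where on the path does the transition state lie? Do the bonds change in a single sweep or in separate phases? How high is the barrier?

Two conventions come in at this point. For what follows, by bond order is meant the Wiberg bond order in the IAO basis. As to energies, unless something else is named, an energy here is an electronic energy at B3LYP-D3(BJ)/def2-SVP in the gas phase, and a barrier is counted from the complex of the two partners.

The position of the saddle point is taken up now: the transition state lies at 29% of the stretch of the path in which the bonds change. Furthermore, judged by how far the bond changes have come, the transition state is early. The climb to this point comes out of the calculation as a barrier in electronic energy above the complex of the two partners at B3LYP-D3(BJ)/def2-SVP in the gas phase that comes to 15.9 kcal/mol. A single-point energy on the same geometry yields a barrier in electronic energy above the complex of the two partners at ωB97M-V/def2-TZVP//B3LYP-D3(BJ)/def2-SVP in the gas phase that comes to 15.6 kcal/mol.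

As for the course of the bond changes, along the path the bonds change in one stage. For each of the two new bonds there is a midpoint of its own. According to the computed bond orders, C4-C7 reaches half of its change at 41% of the stretch of the path in which the bonds change. For the other new bond, N9-C2 reaches half of its change at 56% of that stretch.

Beyond the saddle point the thing to look at is the pair of contacts that close the ring, the carbon-carbon one at C4 and C7 and the nitrogen-carbon one at N9 and C2, each with its length and its bond order, along with the energy relative to the complex. In the middle region, 49% into the stretch of the path in which the bonds change, the electronic energy at B3LYP-D3(BJ)/def2-SVP in the gas phase stands at 8.7 kcal/mol above the complex of the two partners; C4-C7 is 1.94 Å long (bond order 0.63), N9-C2 is 2.24 Å long (0.45).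

What remains to be inspected is the product end of the path. There the questions are what lengths the two ring-closing bonds have reached, what bond orders go with them, and where the energy stands. At the close of the stretch, 99% into that stretch the energy stands at -42.6 kcal/mol; C4-C7 is 1.54 Å long (bond order 0.98), N9-C2 is 1.57 Å long (0.97).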